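`CCC(=O)[C@:2](C)([CH2:8][CH:6]=[CH2:1])[CH:5]=[CH2:4]`

The ring of atoms in which the bonds change has six members, C1, C6, C8, C2, C5 and C4, and in the reactant, `CCC(=O)[C@:2](C)([CH2:8][CH:6]=[CH2:1])[CH:5]=[CH2:4]`, five of its links are drawn as an open chain running from C1 to C4. This reactant is an acyclic ketone. Its centre is C2, a stereogenic quaternary carbon that bears four carbon groups: a methyl group, a propanoyl group, an allyl group attached through the methylene C8, and a vinyl group attached through C5. The allyl group contains the double bond between C6 and C1, and the vinyl group contains the double bond between C5 and C4. C1 and C4 are the two terminal methylene carbons, C6 and C5 each carry one hydrogen, and the methyl and propanoyl groups are the only substituents on the ring atoms.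

In this single step, a new bond C1-C4 forms between the two methylene ends, and C8-C2 breaks at the quaternary carbon. C1-C6 and C5-C4 each drop to a single bond, while C6-C8 and C2-C5 each rise to a double bond. The product, `CCC(=O)/[C:2](C)=[CH:5]\[CH2:4][CH2:1][CH:6]=[CH2:8]`, is an open-chain isomer of the reactant. The methyl and propanoyl groups stay on C2, which is now an alkene carbon and has ceased to be a stereocentre, and the ketone carbonyl stands directly on that alkene carbon. C5 carries one hydrogen and C4; as drawn, C4 and the propanoyl group lie on the same side of the double bond. C4 and C1 are adjacent methylene groups in a two-carbon link, and C6 and C8 form a terminal vinyl group at the far end of the chain.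

For this reaction's class there is a card, counted over 30 reactions that we computed ourselves; as drawn, each is a Cope rearrangement, and each has a path that joins its two ends; all of them are computed here along the path that passes through a chair-shaped saddle point and forms the new stereogenic double bond in the (Z) form, start from a 3,3-disubstituted 1,5-diene, and vary in the second group on the saturated carbon that bears a methyl group. Energies are electronic energies at ωB97M-V/def2-TZVP//B3LYP-D3(BJ)/def2-SVP in the gas phase; a barrier counts from the minimum at the reactant end of the path. Eight of ten barriers of the card lie between 33.9 kcal/mol and 37.3 kcal/mol; the median is 35.6 kcal/mol. Tried on its own members, each left out in turn, the median of the others misses the calculated barrier by 1.2 kcal/mol on the mean; 80% of these estimates lie within two kcal/mol. For this reaction the estimate, the median of the other members, is 35.6 kcal/mol. Calculated, the barrier is 34.0 kcal/mol. Against the card's middle eight tenths this barrier lies at the span's lower edge. The estimate is 1.6 kcal/mol too high; this miss is about as large as the card's mean error, 1.2 kcal/mol. At the saddle point, for C1-C4 the card's middle eight tenths run from 2.11 Å to 2.23 Å, the card's estimate is 2.16 Å, the calculated length 2.21 Å; for C8-C2 the card's middle eight tenths run from 2.11 Å to 2.16 Å, the card's estimate is 2.12 Å, the calculated length 2.14 Å. As judged by how far its bonds have changed, the saddle point is central.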